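`C/C(OC(C)C)=[C:7]1\[CH2:5][C:1](=O)[O:6]1`

C5-C1 and O6-C7 are the two bonds that have to break in `C/C(OC(C)C)=[C:7]1\[CH2:5][C:1](=O)[O:6]1>>CC(OC(C)C)=[C:7]=[CH2:5].O=[C:1]=[O:6]`, and the structures show no pair of atoms newly joined.

As drawn, from left to right, this step is a loss of carbon dioxide from a 4-alkylidene beta-lactone to an allene.

As someone who makes molecules, I look at the left side of the arrow and count what is there. The reactant holds a ring of four atoms, three carbons and one oxygen, and one of the ring carbons carries a carbonyl oxygen. Outside the ring, C7 has a double bond to a carbon that bears a methyl group and an isopropoxy group. On the right side the ring is gone. C1 keeps its carbonyl oxygen and takes O6 along, and the three atoms leave as carbon dioxide, `O=[C:1]=[O:6]`. C1-O6 gains double-bond character. C5-C7 gains double-bond character too, and C7 ends up as the middle carbon of the allene `[CH2:5]=[C:7]=C(C)OC(C)C`, with C5 as its methylene end.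

How high is the saddle point for pulling this ring apart? How much does that number change with the level it is read at? And how far apart in energy do the two sides of the arrow lie?

The saddle point and the minima on both sides were optimised at B3LYP-D3(BJ)/def2-SVP, and every other level here is a single point on those geometries. For the numbers below, here the level is B3LYP-D3(BJ)/def2-SVP in the gas phase, energies are told in electronic energy and a barrier is measured from the reactant at its lowest located minimum, save where something else is named.

Start with the shifts, one level at a time. The first level keeps the functional of the geometry and changes the basis set. With B3LYP-D3(BJ)/def2-SVP as the reference, B3LYP-D3(BJ)/6-31G(d)//B3LYP-D3(BJ)/def2-SVP moves the barrier, counted from the reactant at its lowest located minimum, by no more than 0.7 kcal/mol, in electronic energy in the gas phase: the two values count as about the same. The next level keeps that basis set and changes the functional. With B3LYP-D3(BJ)/def2-SVP as the reference, M06-2X/6-31G(d)//B3LYP-D3(BJ)/def2-SVP gives a barrier, counted from the reactant at its lowest located minimum, that is 8.3 kcal/mol higher, in electronic energy in the gas phase. The third returns to the basis set of the geometry's own level with another functional. With B3LYP-D3(BJ)/def2-SVP as the reference, ωB97X-D/def2-SVP//B3LYP-D3(BJ)/def2-SVP gives a barrier, counted from the reactant at its lowest located minimum, that is 7.5 kcal/mol higher, in electronic energy in the gas phase. The fourth changes both functional and basis set. With B3LYP-D3(BJ)/def2-SVP as the reference, ωB97M-V/def2-TZVP//B3LYP-D3(BJ)/def2-SVP gives a barrier, counted from the reactant at its lowest located minimum, that is 4.9 kcal/mol higher, in electronic energy in the gas phase.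

Now the barriers themselves, in that same order, with the geometry's own level at the head. The calculation starts from a barrier of 47.0 kcal/mol in electronic energy above the reactant at its lowest located minimum at B3LYP-D3(BJ)/def2-SVP in the gas phase. Beside it stands a barrier of 46.3 kcal/mol in electronic energy above the reactant at its lowest located minimum at B3LYP-D3(BJ)/6-31G(d)//B3LYP-D3(BJ)/def2-SVP in the gas phase. Next comes a barrier of 55.3 kcal/mol in electronic energy above the reactant at its lowest located minimum at M06-2X/6-31G(d)//B3LYP-D3(BJ)/def2-SVP in the gas phase. Then comes a barrier of 54.5 kcal/mol in electronic energy above the reactant at its lowest located minimum at ωB97X-D/def2-SVP//B3LYP-D3(BJ)/def2-SVP in the gas phase. The row closes with a barrier of 51.9 kcal/mol in electronic energy above the reactant at its lowest located minimum at ωB97M-V/def2-TZVP//B3LYP-D3(BJ)/def2-SVP in the gas phase.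

Now the energy between the two sides of the arrow, level by level. I read a reaction energy that comes to -0.1 kcal/mol in electronic energy between the separate, relaxed molecules of the two sides at B3LYP-D3(BJ)/def2-SVP in the gas phase. Beside it stands a reaction energy that comes to 1.1 kcal/mol in electronic energy between the separate, relaxed molecules of the two sides at B3LYP-D3(BJ)/6-31G(d)//B3LYP-D3(BJ)/def2-SVP in the gas phase. Next comes a reaction energy that comes to 4.6 kcal/mol in electronic energy between the separate, relaxed molecules of the two sides at M06-2X/6-31G(d)//B3LYP-D3(BJ)/def2-SVP in the gas phase. Then comes a reaction energy that comes to 3.8 kcal/mol in electronic energy between the separate, relaxed molecules of the two sides at ωB97X-D/def2-SVP//B3LYP-D3(BJ)/def2-SVP in the gas phase. The row closes with a reaction energy that comes to -0.3 kcal/mol in electronic energy between the separate, relaxed molecules of the two sides at ωB97M-V/def2-TZVP//B3LYP-D3(BJ)/def2-SVP in the gas phase.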